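We begin with the ring of six reacting atoms at the saddle point, and you find its members in the reaction as drawn: `[H]/N=[C:6](\[CH:8]=[C:9](C)[CH3:5])[CH3:2]>>[CH4:2].C[C:9]([CH:8]=[C:6]=N)=[CH2:5]`. In this step a carbon-hydrogen bond forms, a carbon-carbon bond breaks, a carbon-hydrogen bond breaks, two carbon-carbon single bonds become double bonds and a carbon-carbon double bond becomes a single bond; the steps of its class, steps that start from one molecule, taken from two public data sets and computed anew, all share this pattern of bonds between the same elements. The sorting looks at the changing bonds and at which of them share an atom, at nothing beyond in the molecule; the members hold up to 9 non-hydrogen atoms.

Which molecule do you start from? It is a single open chain, an imine whose nitrogen carries a hydrogen and is double-bonded to C6. What does C6 bear? It bears the methyl carbon C2 and the alkene carbon C8. C8 carries one hydrogen and is double-bonded to C9, and C9 bears two methyl groups. One of these is C5, and one of the three hydrogens on C5 is H5. Now trace the ring of the saddle point for yourself: C2, H5, C5, C9, C8, C6, and back to C2. Which bonds change, and between which atoms? The C5-H5 bond breaks and the C2-H5 bond forms. C2-C6 breaks as well. Along the chain, C5-C9 rises to a double bond, C9-C8 drops to a single bond, and C6-C8 rises to a double bond. What do you have at the end? You have two molecules. C2 with its four hydrogens is methane. In the other product, C5 is a methylene end on C9, and C6 stands between two double bonds, one to C8 and one to the nitrogen.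

Both barriers count from the minimum at the reactant end of the path, at B3LYP-D3(BJ)/def2-SVP, with geometries and harmonic frequencies of that level, as an ideal gas at 298.15 K and 1 atm; in this class one molecule passes through the saddle point. To the electronic barrier are added the changes in zero-point energy and thermal enthalpy and the entropy term, which is minus the temperature times the change in entropy. -6.0 kcal/mol: that is the correction of this step, whose barrier is 82.7 kcal/mol in electronic energy and 76.7 kcal/mol in free energy. 30 steps counted for the class: a median correction of -4.2 kcal/mol, four in five between -5.5 kcal/mol and -2.7 kcal/mol; this step's correction lies under that range. With only the electronic barrier of a further step in hand: take off 4.2 kcal/mol, keep 1.5 kcal/mol as margin; at least four of five counted steps lay inside. What the median correction gives here, 78.5 kcal/mol, misses the computed 76.7 kcal/mol by 1.8 kcal/mol: outside the margin.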